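`[N-:4]=[N+:9]=[O:5].CCC[C:3](C)=[CH2:8]`

On the alkene, C3 carries a methyl group and a propyl chain, and C8 is a methylene end; in the three-atom partner, N4 is the terminal nitrogen with a formal negative charge, N9 the central nitrogen with a formal positive charge, and O5 the terminal oxygen: `[N-:4]=[N+:9]=[O:5].CCC[C:3](C)=[CH2:8]>>CCC[C@:3]1(C)[O:5][N:9]=[N:4][CH2:8]1`. The step drawn here, read from left to right, is a 1,3-dipolar cycloaddition of nitrous oxide to an alkene. The left side holds two molecules, nitrous oxide `[N-:4]=[N+:9]=[O:5]` and the alkene `CCC[C:3](C)=[CH2:8]`; the right side holds one, `CCC[C@:3]1(C)[O:5][N:9]=[N:4][CH2:8]1`, a five-membered ring that runs through C3, O5, N9, N4 and C8. Two bonds form: O5-C3 joins the oxygen end to the substituted alkene carbon, and N4-C8 joins the terminal nitrogen to the methylene end. O5-N9 drops to a single bond, and C3-C8 drops to a single bond. The product carries no formal charges. Its C3 is a stereocentre bearing O5, C8, the methyl group and the propyl chain, and one configuration is drawn. Each reaction energy is taken between the separate, relaxed molecules of the two sides; one set of geometries, optimised at B3LYP-D3(BJ)/def2-SVP, serves both levels; electronic energies in the gas phase are used throughout. For this step the calculation gives a reaction energy of -5.5 kcal/mol at B3LYP/def2-SVP and of -9.7 kcal/mol at B3LYP-D3(BJ)/def2-SVP: a shift of -4.2 kcal/mol. For this class (284 counted steps), the shift has a median of -5.0 kcal/mol, eight of ten from -6.1 kcal/mol to -4.0 kcal/mol; among those counted, this step lies inside that span. For a further step in this class, the reaction energy at B3LYP-D3(BJ)/def2-SVP is estimated as the one at B3LYP/def2-SVP less 5.0 kcal/mol, usually to within 1.1 kcal/mol, that span's farthest reach from its median; that margin is on the change of level alone. On this step: -5.5 kcal/mol less 5.0 kcal/mol gives -10.5 kcal/mol; at B3LYP-D3(BJ)/def2-SVP the calculation gives -9.7 kcal/mol, a gap of 0.8 kcal/mol, inside the margin; without the median shift the two values lie 4.2 kcal/mol apart.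

How often such an estimate holds was counted on some computed cases of the class; for further cases it may hold less often.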